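The ring of atoms in which the bonds change has five members, and it arises in this reaction: `[N-:3]=[N+:8]=[O:9].COc1ccccc1C[C:2]#[CH:1]>>COc1ccccc1C[c:2]1[o:9][n:8][n:3][cH:1]1`. The step drawn here, read from left to right, is a 1,3-dipolar cycloaddition of nitrous oxide to an alkyne.

Which molecules stand on the left? One is nitrous oxide, `[N-:3]=[N+:8]=[O:9]`, a chain of three atoms, N3, N8 and O9, drawn with two double bonds, a formal negative charge on the end nitrogen N3 and a formal positive charge on the central nitrogen N8. The other is the alkyne `COc1ccccc1C[C:2]#[CH:1]`, with its triple bond between C2 and C1.

What stands on the right? One molecule, `COc1ccccc1C[c:2]1[o:9][n:8][n:3][cH:1]1`, whose five-membered ring holds one oxygen, two nitrogens and two carbons.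

What sits at the reacting atoms? C1 carries one hydrogen. C2 carries a methylene group, and that methylene leads to a benzene ring with a methoxy group on the neighbouring ring carbon.

Which bonds are new? O9-C2 forms, joining the oxygen end of the chain to the carbon with the methylene group. N3-C1 forms, joining the nitrogen end to the carbon with the hydrogen.

Is any bond lost? None breaks as drawn. The triple bond C2-C1 and the double bonds O9-N8 and N8-N3 stand on the product side as bonds of the ring, and the product carries neither formal charge.

Throughout this class two molecules become one; a reaction energy here is the product side's energy less the reactant side's, taken between the separate, relaxed molecules of the two sides; the level is B3LYP-D3(BJ)/def2-SVP in the gas phase, for geometries and harmonic frequencies too; 298.15 K, every species an ideal gas at 1 atm. The electronic reaction energy of this step, -48.4 kcal/mol, becomes -33.9 kcal/mol in free energy: the correction amounts to +14.5 kcal/mol. +12.1 kcal/mol is the entropy term by itself: two freely moving molecules have become one, which trades translation and rotation for vibration; the remaining +2.4 kcal/mol of the correction comes from zero-point energy and thermal enthalpy. Whatever the class, over 22,021 computed steps in which two molecules become one, the largest with 28 non-hydrogen atoms, the correction has a median of +18.1 kcal/mol, and four in five lie between +16.1 kcal/mol and +19.7 kcal/mol; a step of an unknown class can go by this: add 18.1 kcal/mol to its electronic reaction energy, give or take 2.0 kcal/mol. The margin is too narrow for some kinds of joining, though, whose correction is only about 15 kcal/mol. In this class by itself 56 steps are counted: a median correction of +15.6 kcal/mol, with four in five from +14.5 kcal/mol to +16.6 kcal/mol; the step told here stands at the lower end of that range. For a further step of the class: add 15.6 kcal/mol to its electronic reaction energy to obtain the one in free energy; margin 1.1 kcal/mol, that range's farthest reach from its median; the two margins come from how far the corrections scatter; the error of the level itself is in neither. For this step the count of molecules alone leads to -30.3 kcal/mol, the calculation to -33.9 kcal/mol: a gap of 3.6 kcal/mol, outside the count's margin of 2.0 kcal/mol. Worked with the class's median, -48.4 kcal/mol plus 15.6 kcal/mol comes to -32.8 kcal/mol, 1.1 kcal/mol from the computed -33.9 kcal/mol, inside the class's margin of 1.1 kcal/mol; of the two the class's rule lands nearer.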